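Start with what sits on the atoms that will react. The diazo compound `C[C:3](C)=[N+:1]=[N-:9]` has two methyl groups on its carbon C3. C3 is joined to N1, and N1 is joined to the end nitrogen N9, which carries no substituent at all. The alkyne `CC(C)OC[C:8]#[CH:5]` has a hydrogen on its end carbon C5. Its other triple-bond carbon, C8, carries the isopropoxymethyl chain, with a methylene group between C8 and the ether oxygen.

These two molecules can meet in two ways, and C3, N1 and N9 enter the new ring each time. On the substituted carbon at nitrogen path, `C[C:3](C)=[N+:1]=[N-:9].CC(C)OC[C:8]#[CH:5]>>CC(C)OC[C:8]1=[CH:5][C:3](C)(C)[N:1]=[N:9]1`, C3-C5 forms and N9-C8 forms. C8 and its chain then sit on nitrogen, and the carbon with the two methyl groups is bonded to C5. The product is `CC(C)OCC1=CC(C)(C)N=N1`. On the substituted carbon at carbon path, `C[C:3](C)=[N+:1]=[N-:9].CC(C)OC[C:8]#[CH:5]>>CC(C)OC[C:8]1=[CH:5][N:9]=[N:1][C:3]1(C)C`, C3-C8 forms and N9-C5 forms. Here C8 with its chain is bonded directly to C3 with its two methyl groups, and C5 with its hydrogen is bonded to N9. The product is `CC(C)OC[C:8]1=[CH:5][N:9]=[N:1][C:3]1(C)C`. Each product is a five-membered ring of three carbons and two nitrogens. In both drawings C3-N1 drops to a single bond and C5-C8 drops from a triple to a double bond.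

The forecaster reasoned that the ether oxygen would polarize the triple bond only weakly. It thought that orbital coefficients and the spacing of the groups would decide the matter. The forecaster thought that C3 would reach for C5, where the alkyne should have its larger accepting coefficient. It reasoned that bringing C3 up to C8 would force two substituted centres into contact. The forecaster argued that pairing C3 with C5 would keep the groups apart and let the slim N9 approach C8. The forecaster expected that the substituted carbon at nitrogen path would have the lower barrier. The forecaster thought that the contact between the substituted carbons would set the gap between the two barriers, and it guessed a value for that gap.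

Unless something else is named, an energy here is an electronic energy at ωB97M-V/def2-TZVP on geometries from B3LYP-D3(BJ)/def2-SVP in the gas phase and a barrier is counted from the separated molecules. The blind forecast that the substituted carbon at nitrogen path would have the lower barrier holds: the barrier in electronic energy above the separated molecules at ωB97M-V/def2-TZVP//B3LYP-D3(BJ)/def2-SVP in the gas phase on the substituted carbon at carbon path, 12.1 kcal/mol, is higher than that on the substituted carbon at nitrogen path, 10.2 kcal/mol. On the size of the separation, the blind forecast of 2.5 kcal/mol for the gap by which the substituted carbon at nitrogen path would lie below the other, both barriers taken in electronic energy above the separated molecules at ωB97M-V/def2-TZVP//B3LYP-D3(BJ)/def2-SVP in the gas phase, came out 0.6 kcal/mol too large, which counts as a hit.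

Put directly, the barrier in electronic energy above the separated molecules at ωB97M-V/def2-TZVP//B3LYP-D3(BJ)/def2-SVP in the gas phase of the substituted carbon at nitrogen path lies 1.9 kcal/mol below that of the substituted carbon at carbon path. On these barriers, the substituted carbon at nitrogen path is favoured over the substituted carbon at carbon path, of the paths computed.

What does each path look like at the top of its climb? At each transition state the reacting atoms form a ring of five atoms, namely C3, N1, N9, C8 and C5, joined in a different order on each path. One saddle point shows lengths of 2.23 Å for C3-C5 and 2.40 Å for N9-C8 at the transition state of the substituted carbon at nitrogen path. The other shows lengths of 2.33 Å for C3-C8 and 2.27 Å for N9-C5 at the transition state of the substituted carbon at carbon path.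

How far have the new bonds come at these two points? One scale is needed for that question: by bond order is meant the Wiberg bond order in the IAO basis, at B3LYP-D3(BJ)/def2-SVP. On this scale, the mean share of their change in bond order that the two forming bonds have made at the transition state of the substituted carbon at carbon path, 25%, and that at the transition state of the substituted carbon at nitrogen path, 24%, are about the same. The transition state is early in both paths.

Do the two new bonds of a path keep pace with each other? The synchronicity at the transition state of the substituted carbon at carbon path, 0.95, is larger than that at the transition state of the substituted carbon at nitrogen path, 0.81. C3-C8 and N9-C5 are about equally far along at the transition state of the substituted carbon at carbon path.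

Now the two finished rings, which carry the same atoms in a different arrangement. The reaction energy in electronic energy between the separate, relaxed molecules of the two sides at ωB97M-V/def2-TZVP//B3LYP-D3(BJ)/def2-SVP in the gas phase on the substituted carbon at carbon path, -61.6 kcal/mol, and that on the substituted carbon at nitrogen path, -61.5 kcal/mol, are about the same.

A second pair of barriers can stand beside the first: the barrier in electronic energy above the separated molecules at B3LYP-D3(BJ)/def2-SVP in the gas phase on the substituted carbon at carbon path, 9.3 kcal/mol, is higher than that on the substituted carbon at nitrogen path, 7.3 kcal/mol.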